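The forecaster saw the two drawn structures and the list of bonds that change, and it saw no number from any calculation. We put the same thing on the board: `[H]/[N:9]=[N:4]/[C:7](=C)[C:3](N)=O>>C=[C:7]=[N:4][NH:9][C:3](N)=O`. On the left, N9 carries a hydrogen and is double-bonded to N4. N4 is bonded to C7, and C7 carries a methylene end and the carbonyl carbon C3, which also bears an amino group. On the right, C3 sits on N9, N9 keeps its hydrogen, and C7 is double-bonded to both the methylene carbon and N4. C3-N9 forms and C3-C7 breaks, while C7-N4 rises to a double bond and N4-N9 drops to a single bond. So the carbonyl carbon moves from one end of the three-atom unit C7, N4, N9 to the other. At the transition state the reacting atoms make a ring of four atoms. What the forecaster could not see was the height of the climb, the lengths at the saddle point, or where that point lies along the path.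

We can follow its reasoning step by step. The forecaster reasoned that the lone pair on N9 could attack the carbonyl carbon. The forecaster argued that the four-atom arrangement would force poor angles on both the forming and the breaking bond. The forecaster judged that the cumulated product would be less stable than the starting material. The forecaster concluded that these points would push the barrier up. The forecaster pictured both partial bonds stretched beyond normal single-bond lengths and short of full cleavage. The forecaster expected C3-N9 to be the shorter partial bond, with the nitrogen attack somewhat advanced. Bond making and breaking should be roughly balanced, and the transition state should sit centrally along the path.

Now we turn to the calculation and take the energy question. Our convention for the board is this: the level is ωB97M-V/def2-TZVP//B3LYP-D3(BJ)/def2-SVP in the gas phase and the energies are given in electronic energy, unless something else is named; a barrier is counted from the minimum at the reactant end of the path. The path has a single stage. The climb comes out as a barrier in electronic energy above the minimum at the reactant end of the path at ωB97M-V/def2-TZVP//B3LYP-D3(BJ)/def2-SVP in the gas phase that comes to 68.2 kcal/mol. The blind forecast of 42.0 kcal/mol for the barrier in electronic energy above the minimum at the reactant end of the path at ωB97M-V/def2-TZVP//B3LYP-D3(BJ)/def2-SVP in the gas phase was 26.2 kcal/mol too low. Beside it we write a reaction energy in electronic energy between the minima at the two ends of the path at ωB97M-V/def2-TZVP//B3LYP-D3(BJ)/def2-SVP in the gas phase that comes to 2.1 kcal/mol.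

Next come the two bonds that carry the migrating carbon, and we begin with the one being lost. The optimised reactant has a C3-C7 distance of 1.53 Å at the reactant end of the path. At the saddle point we find a C3-C7 distance of 2.08 Å at the transition state. The forecast of 1.95 Å for C3-C7 was 0.13 Å too short, which counts as a hit. We then go to the new bond on the other side of the ring, where the saddle point has a C3-N9 distance of 1.64 Å. The forecast of 1.90 Å for C3-N9 was 0.26 Å too long. The finished bond stands at a C3-N9 distance of 1.41 Å at the product end of the path.

The motion across the saddle point is a single imaginary frequency of 547i cm-1. In that motion, C3-N9 makes up 42% of the stretching of the two forming and breaking bonds in the imaginary mode, and C3-C7 makes up 58% of the stretching of the two forming and breaking bonds in the imaginary mode.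

Before we look at the electrons, we fix our yardstick: the charges are IAO charges and the bond orders are of Wiberg's kind, in the IAO basis, at B3LYP-D3(BJ)/def2-SVP. The two bonds at the carbonyl carbon have a C3-N9 bond order of 0.64 at the transition state and a C3-C7 bond order of 0.41. The two bonds inside the three-atom unit have a C7-N4 bond order of 1.23 and an N4-N9 bond order of 1.64. For the receiving nitrogen we note N9 with a charge of -0.29 e at the reactant end of the path, and then N9 with a charge of -0.11 e at the transition state. The carbon at the other end has C7 with a charge of 0.03 e at the reactant end of the path, and then C7 with a charge of -0.13 e at the transition state. The migrating carbon itself has C3 with a charge of 0.41 e at the reactant end of the path, and then C3 with a charge of 0.45 e at the transition state.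

That leaves the position of the saddle point on the path. C3-N9 has made 61% of its change in bond order, and C3-C7 has made 57% of its change in bond order. The two forming and breaking bonds have made 59% of their change in bond order on average. The two bonds have a synchronicity of 0.96 at the transition state. The blind forecast that the transition state would be central holds: the saddle point is central.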